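A methoxy group and a methyl group sit on one end of the carbon-carbon double bond of one molecule, and a methoxymethyl group sits on the carbonyl carbon of the other: `CO[C:5](C)=[C:3]=O.COC[CH:1]=[O:6]>>COC[C@@H:1]1[C@@:5](C)(OC)[C:3](=O)[O:6]1`. As drawn, from left to right, this step is a [2+2] cycloaddition of a ketene with a carbonyl compound to a beta-lactone.

What are the two molecules? The ketene `CO[C:5](C)=[C:3]=O` has C5 as its substituted end and C3 as its central carbon, doubly bonded to C5 on one side and to an oxygen on the other. C5 carries the methoxy group and the methyl group, and C3 carries nothing beyond those two double bonds. The aldehyde `COC[CH:1]=[O:6]` has C1 as its carbonyl carbon, doubly bonded to O6. C1 also carries one hydrogen and a methylene group, and the methylene group bears a methoxy group.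

Which bonds change? Two bonds form. C5-C1 forms between the substituted ketene carbon and the aldehyde carbon, and C3-O6 forms between the central ketene carbon and the aldehyde oxygen. C5-C3 drops to a single bond, and C1-O6 drops to a single bond. As drawn, no bond breaks.

What does the product look like? The product `COC[C@H:1]1[O:6][C:3](=O)[C@:5]1(C)OC` holds a four-membered ring. Going round that ring, one meets C1, C5, C3 and O6, and then C1 again. The oxygen that stood on C3 in the ketene stays there as a carbonyl oxygen, and C3 now also bears O6, which gives the ring its ester link.

What stands on each ring atom as drawn? C5 keeps the methoxy group and the methyl group and bears no hydrogen. C1 keeps its hydrogen and the methoxymethyl group. C3 bears the carbonyl oxygen, and O6 bears nothing beyond its two ring bonds. C1 and C5 are neighbours in the ring, and each is drawn with a defined configuration.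

One question remains. A path was followed from the saddle point down to both ends: where on that path does the saddle point of this step lie, and where does that place the step among its class?

Energies are electronic, at B3LYP-D3(BJ)/def2-SVP in the gas phase, counted from the complex of the two partners; how far a bond has come means the share made of its change in Wiberg bond order between the path's two ends. The barrier comes to 16.2 kcal/mol, the reaction energy to -35.9 kcal/mol. At the saddle point C5-C1 measures 2.46 Å (bond order 0.21) and C3-O6 measures 1.90 Å (bond order 0.35). The 342 steps of its class, computed alike, have a median of 34% for how far the two forming bonds have come at the saddle point, and eight of ten lie between 29% and 41%; here it is 27% on the mean: this step lies under the lower end of that span. Halved at the median of their reaction energies, -30.7 kcal/mol, these steps show a median of 32% at the saddle points of the more downhill half and of 36% in the other half: 4 points apart, the more downhill half the less far along, but step by step the tie is weak (a correlation of +0.33 between reaction energy and progress; under +0.50): in this class the two halves do not part clearly; this step is of the more downhill half. Beside two other classes computed alike, from the most downhill on, each with its median reaction energy and the median of how far the bonds have come at its saddle points: an epoxidation of an alkene by a peracid (the Prilezhaev reaction), 120 steps: -52.6 kcal/mol, 28%; this step's class, 342 steps: -30.7 kcal/mol, 34%; a Chugaev elimination, 42 steps: +2.6 kcal/mol, 45%. Eight of ten or more of the steps of this step's class keep within 7 points of its median; allow for as much on a next step of the class.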